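`O=c1o[cH:7][cH:6][c:8](C(F)(F)F)[cH:4]1.C[C:5]#[C:2]C>>C[C:5]1=[C:2](C)[C@@H:7]2OC(=O)[C@H:4]1[C:8](C(F)(F)F)=[CH:6]2`

`CO[c:8]1[cH:6][cH:7]oc(=O)[cH:4]1.C[C:5]#[C:2]C>>CO[C:8]1=[CH:6][C@H:7]2OC(=O)[C@@H:4]1[C:5](C)=[C:2]2C`

The pair shown is made of two reactions of a single class: each time, from left to right as drawn, a Diels-Alder reaction of a 2-pyrone with an alkyne.

The one change between the two reactions is the group on C8: a trifluoromethyl group in the trifluoromethyl member, a methoxy group in the methoxy member. The bond changes are the same in both, so they are told once. On the left-hand side of each reaction stand two molecules. One is the pyrone carrying that group, a six-membered ring made up of the ring oxygen, the carbonyl carbon, C4, C8, C6 and C7. The other is the alkyne, with C5 and C2 joined by the triple bond and a methyl group on each. On the right-hand side stands one bicyclic molecule. It has two bonds that the left-hand side lacks: C4-C5 forms and C7-C2 forms. No bond breaks. C5-C2 drops from a triple to a double bond. In the old ring, C4-C8 and C6-C7 each drop to a single bond, and C8-C6 rises to a double bond. C4 and C7 are now bridgeheads, linked by three bridges: the ring ester unit, the pair C8 and C6, and the pair C5 and C2. The group sits on C8 on both sides, so it stands on an atom whose bonds change, though neither new bond ends there. C8 is next to C4, one end of C4-C5. C6 stands between C8 and C7, the atom at one end of C7-C2.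

Reaction energies are ranked with their signs, the more negative being the lower, and not ranked at 1.0 kcal/mol or less apart; both reaction energies are defined alike: the difference between the separate, relaxed molecules of the two sides, with the left-hand side subtracted; structures are not part of the comparison: reactants and products are those optimised at B3LYP-D3(BJ)/def2-SVP for both levels; neither the kind of energy nor the medium changes: each number is an electronic reaction energy in the gas phase.

Taken at M06-2X/def2-TZVP, the reaction energy is -34.1 kcal/mol in the trifluoromethyl member's case and -28.7 kcal/mol in the methoxy member's; the difference comes to 5.4 kcal/mol, and the lower value belongs to the trifluoromethyl member.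

At ωB97M-V/def2-TZVP the reaction energy of the trifluoromethyl member is -39.8 kcal/mol and that of the methoxy member -34.4 kcal/mol; the trifluoromethyl member's reaction energy is the lower of the two, by 5.4 kcal/mol.

The methoxy member's reaction energy less the trifluoromethyl member's equals the energy of an exchange on paper, in which the methoxy member's reaction runs forwards and the trifluoromethyl member's backwards.

From M06-2X/def2-TZVP to ωB97M-V/def2-TZVP, -5.7 kcal/mol is the shift of the trifluoromethyl member's reaction energy and -5.7 kcal/mol that of the methoxy member's; the difference is +5.4 kcal/mol both times: unchanged to the tenth.

The count for this class covers 550 pairs built from 320 reactions: a pair's difference changes by a median of 0.5 kcal/mol, against 4.8 kcal/mol for a reaction energy alone, both as sizes; in eight pairs out of ten the change is 0.8 kcal/mol or less; a lower member can be named at M06-2X/def2-TZVP in 435 pairs: at ωB97M-V/def2-TZVP the same member is lower in 402, the other in none, and the call is too close in 33; this pair is one of the pairs counted for the class.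

Looking ahead to the next pair of this class, the difference at M06-2X/def2-TZVP is kept as the estimate at ωB97M-V/def2-TZVP, with 0.8 kcal/mol either way covering eight cases out of ten; of the 435 ranked pairs the ranking survives in 402; for a single reaction energy the median shift is 4.8 kcal/mol: at least twice a difference's 0.5 kcal/mol; whether either level is right in itself, these counts do not say.

The rule holds exactly here: the difference is the same to the tenth at both settings; the trifluoromethyl member stays the lower member, at M06-2X/def2-TZVP and at ωB97M-V/def2-TZVP.

How often such an estimate holds was counted on some computed cases of the class; for further cases it may hold less often.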